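For the step `O=[C:7]=[C:2](Cl)Cl.CC[C:9]#[C:6]CC(C)C>>CC[C:9]1=[C:6](CC(C)C)[C:2](Cl)(Cl)[C:7]1=O`, which bonds change, what does the transition state look like, and how high is the barrier?

C2 carries two chlorine atoms and is doubly bonded to C7, and C7 carries the oxygen atom. C6 and C9 are the two ends of the triple bond: C9 bears an ethyl group and C6 an isobutyl group. Partner A is `O=[C:7]=[C:2](Cl)Cl`, which bears C2 and C7, and partner B is `CC[C:9]#[C:6]CC(C)C`, which bears C6 and C9. As drawn, from left to right, this step is a [2+2] cycloaddition of a ketene with an alkyne to a cyclobutenone.

Two bonds form, C2-C6 and C7-C9. In the same step C2-C7 drops to a single bond, and the triple bond C9-C6 becomes a double bond. The product as drawn holds a four-membered ring, with both chlorine atoms on C2 and the oxygen atom on C7 as neighbours. What is open is the shape of the saddle point, the share of each new bond in it, the direction of electron flow and the height of the climb.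

How long are the new bonds at the saddle point? The optimised saddle point has a single imaginary frequency of 198i cm-1 and 2.85 Å for C2-C6 and 1.83 Å for C7-C9 at the transition state. For comparison, the calculation has a C2-C6 distance of 1.51 Å at the product end of the path and a C7-C9 distance of 1.49 Å.

By bond order is meant the Wiberg bond order in the IAO basis, by charge the IAO charge, at B3LYP-D3(BJ)/def2-SVP. Which of the two new bonds has come further? The optimised structure has C7-C9 with a bond order of 0.46 at the transition state and C2-C6 with a bond order of 0.07. C7-C9 has made 44% of its change in bond order, and C2-C6 has made 7% of its change in bond order. At the transition state, C2-C6 is less advanced than C7-C9. The two forming bonds show a synchronicity of 0.28 at the transition state. The two drawn multiple bonds show C2-C7 with a bond order of 1.49 at the transition state and C9-C6 with a bond order of 2.30.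

Where between reactant and product does this structure lie? On average the two forming bonds stand at 26% of their change in bond order, and the transition state is early.

Which partner gives electrons? Partner B has given up 0.33 e of charge at the transition state, and partner A has taken up 0.33 e of charge at the transition state. As for the frontier orbitals, the gap from the HOMO of partner B to the LUMO of partner A at B3LYP-D3(BJ)/def2-SVP, 4.2 eV, is smaller than the gap from the HOMO of partner A to the LUMO of partner B at B3LYP-D3(BJ)/def2-SVP, 7.7 eV.

How high is the climb to this saddle point? The setting, unless another is named: free energy (harmonic, 1 M), ωB97M-V/def2-TZVP//B3LYP-D3(BJ)/def2-SVP, the gas phase, with a barrier measured from the complex of the two partners. The calculation gives a barrier of 17.4 kcal/mol at ωB97M-V/def2-TZVP//B3LYP-D3(BJ)/def2-SVP in the gas phase, in free energy (harmonic, 1 M), above the complex of the two partners.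

Where does the step end? In the calculation, the step closes with a reaction energy of -46.3 kcal/mol at ωB97M-V/def2-TZVP//B3LYP-D3(BJ)/def2-SVP in the gas phase, in free energy (harmonic, 1 M), between the minima at the two ends of the path.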